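`C/[N:2]=[N+:1](\C)[N-:4]C(=O)C(F)(F)F.COC[C:5]#[CH:9]>>COC[C:5]1=[CH:9][N:2](C)[N:1](C)[N:4]1C(=O)C(F)(F)F`

`C/[N:2]=[N+:1](\C)[N-:4]C(=O)C(F)(F)F.CCO[C:5]#[CH:9]>>CCO[C:5]1=[CH:9][N:2](C)[N:1](C)[N:4]1C(=O)C(F)(F)F`

The pair shown is made of two reactions of a single class: each time, from left to right as drawn, a 1,3-dipolar cycloaddition of an azimine to an alkyne.

The same azimine stands on the left-hand side of the methoxymethyl member and of the ethoxy member: a chain of three nitrogens, N2, N1 and N4, in which N2 and N1 each carry a methyl group, N1 carries the formal positive charge, and N4 carries the formal negative charge and a trifluoroacetyl group. Its partner on that side is a terminal alkyne, with C5 and C9 joined by a triple bond and a hydrogen on C9. The right-hand side of each reaction is a single molecule with a ring of five atoms, N1, N2, C9, C5 and N4, and with no formal charges. Two bonds form, N2-C9 and N4-C5, and these are the bonds that the right-hand side has and the left-hand side lacks. No bond between two atoms is gone. N2-N1 drops to a single bond, and C9-C5, triple on the left-hand side, is double in the ring. The group that changes stands on C5, an atom whose bonds change, on both sides of each reaction. In the methoxymethyl member C5 carries a methylene carbon, and the oxygen of the methoxy group lies one atom further off. In the ethoxy member the oxygen of the ethoxy group is bonded to C5 directly. In both products C5 is the ring carbon bonded to N4.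

Either member's reaction energy is a difference between the separate, relaxed molecules of the two sides: right-hand side less left-hand side; the four numbers rest on the structures optimised in the gas phase; two reaction energies within 1.0 kcal/mol of each other are too close to call; otherwise the more negative one is named as the lower; the level B3LYP-D3(BJ)/def2-SVP and electronic energy are common to the four reaction energies. The methoxymethyl member has a reaction energy of -66.7 kcal/mol in the gas phase, the ethoxy member one of -67.3 kcal/mol, 0.6 kcal/mol from each other: no lower member is named. Taken in a conductor-like polarizable continuum model of acetonitrile, the reaction energy is -56.5 kcal/mol in the methoxymethyl member's case and -58.6 kcal/mol in the ethoxy member's; the ethoxy member's reaction energy is the lower of the two, by 2.1 kcal/mol. The ethoxy member's reaction energy less the methoxymethyl member's equals the energy of an exchange on paper, in which the ethoxy member's reaction runs forwards and the methoxymethyl member's backwards. As the medium changes, the methoxymethyl member's reaction energy shifts by +10.2 kcal/mol, the ethoxy member's by +8.7 kcal/mol; that takes the difference from -0.6 kcal/mol to -2.1 kcal/mol: a change of 1.5 kcal/mol. For 570 counted pairs from 377 reactions of the class, a reaction energy shifts by 6.7 kcal/mol in the median, a difference by 1.4 kcal/mol (sizes only); eight in ten differences change by 3.1 kcal/mol at most; a lower member can be named in the gas phase in 447 pairs: in the conductor-like model of acetonitrile the same member is lower in 399, the other in 4, and the call is too close in 44; this pair is one of the pairs counted for the class. If a further pair from the class is to be judged, the difference in the conductor-like model of acetonitrile can be put equal to the one in the gas phase, a rule that is off by 3.1 kcal/mol or less eight times out of ten; of the 447 ranked pairs the ranking survives in 399; one reaction energy alone shifts by 6.7 kcal/mol in the median, at least double the 1.4 kcal/mol of a difference; the 3.1 kcal/mol reflects how the differences scatter, not how accurate the continuum model is. In this pair the difference changes by 1.5 kcal/mol, within the rule's 3.1 kcal/mol; and a ranking is possible in the conductor-like model of acetonitrile (the ethoxy member lower) but not in the gas phase.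

How often such an estimate holds was counted on some computed cases of the class; for further cases it may hold less often.

B3LYP-D3(BJ)/def2-SVP puts the gas-phase reaction energies too low: on the same geometries ωB97M-V/def2-TZVP gives -63.3 kcal/mol for the methoxymethyl member and -65.2 kcal/mol for the ethoxy member. By those values the ethoxy member has the lower reaction energy.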